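At the reactant end of the path stands the open chain `C[C:7](=[CH:9]/O)/[C:5](O)=[CH:8]\C`, in which four carbon atoms run in the sequence C9, C7, C5, C8. As drawn, C7 is joined to C9 by a double bond and C5 to C8 by a double bond, and a single bond links C7 and C5 between them. C9 carries a hydroxyl group and a hydrogen, C7 a methyl group, C5 a hydroxyl group, and C8 a methyl group and a hydrogen. The two ends of the chain, C9 and C8, are not bonded to each other.

The product `C[C:7]1=[C:5](O)[C@H:8](C)[C@H:9]1O` is a ring of four carbon atoms. To reach it from the chain, one bond forms, C9-C8. The other three bonds of the chain are redrawn: C7-C9 drops to a single bond, C5-C8 drops to a single bond, and C5-C7 rises to a double bond. C8 and C9 each become a stereocentre in the ring, bearing the methyl group and the hydroxyl group respectively. The reacting atoms at the transition state form a ring of four atoms, the same four carbons that make up the ring of the product.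

Several things are open. How wide is the gap between the chain ends where the bond changes set in, and what does the energy amount to there? Where along the path does the transition state lie, and how long is the new bond at that place? How high is the barrier? Does the path pass through one stage or through several?

Two conventions are needed for what comes next. For the energies, the level is B3LYP-D3(BJ)/def2-SVP in the gas phase and the energies are given in electronic energy, unless something else is named; a barrier is counted from the minimum at the reactant end of the path. For the bonding, by bond order is meant the Wiberg bond order in the IAO basis.

The place to look is the gap between the chain ends C9 and C8. In the calculation, 3% into the stretch of the path in which the bonds change, the electronic energy at B3LYP-D3(BJ)/def2-SVP in the gas phase stands at 27.1 kcal/mol above the minimum at the reactant end of the path; C9-C8 is 2.79 Å long (bond order 0.10).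

The same two atoms are the ones to watch further along, at the top of the energy profile. On the position of the saddle point, the transition state lies at 52% of the stretch of the path in which the bonds change. At that place, 52% into the stretch of the path in which the bonds change, the electronic energy at B3LYP-D3(BJ)/def2-SVP in the gas phase stands at 50.3 kcal/mol above the minimum at the reactant end of the path; C9-C8 is 2.30 Å long (bond order 0.48). As a measure of the new bond's progress, C9-C8 reaches half of its change at 53% of the stretch of the path in which the bonds change. In terms of all four changing bonds, judged by how far the bond changes have come, the transition state is central.

As for the course of the whole path, the path has a single stage.

The height of the climb remains. The path's own level yields a barrier of 50.3 kcal/mol in electronic energy above the minimum at the reactant end of the path at B3LYP-D3(BJ)/def2-SVP in the gas phase. A single-point energy on the same geometries yields a barrier of 52.6 kcal/mol in electronic energy above the minimum at the reactant end of the path at ωB97M-V/def2-TZVP//B3LYP-D3(BJ)/def2-SVP in the gas phase.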